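`CC[C:5](=O)[O:3]/[CH:6]=[N:2]/c1cccc(Cl)c1`

The question is how high the barrier of this shift stands for each group on N2, and which other computed quantity changes from member to member beside it.

In every reactant, N2 carries the varied group and a double bond to C6. C6 carries one hydrogen and a single bond to O3. O3 is bonded to the carbonyl carbon C5, and C5 bears an ethyl group and its own carbonyl oxygen. The 3-chlorophenyl member, drawn with its labels, is `CC[C:5](=O)[O:3]/[CH:6]=[N:2]/c1cccc(Cl)c1>>CC[C:5](=O)[N:2](c1cccc(Cl)c1)[CH:6]=[O:3]`.

Reading across the arrow, the bond N2-C5 forms and the bond O3-C5 breaks. The carbonyl carbon C5 passes with its ethyl group from O3 to N2. C6-O3 rises to a double bond and C6-N2 drops to a single bond. In each product, N2 is bonded to C5, to C6 and to the attached atom of the varied group.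

What differs sits on N2 alone, directly on the atom that takes up the new bond. Five members carry a benzene ring there. The 3-chlorophenyl and 4-chlorophenyl members have one chlorine on that ring, the 3-cyanophenyl and 4-cyanophenyl members have one cyano group, and the 3,5-difluorophenyl member has two fluorines. None of these ring groups stands on a carbon next to the ring carbon bonded to N2. The remaining two members carry an open chain, with a saturated carbon on N2: it bears two fluorines in `CCC(=O)O/C=N/C(F)F` and a methoxy group in `CCC(=O)O/C=N/COC`.

How high is each barrier? Energies are given in electronic energy at ωB97M-V/def2-TZVP//B3LYP-D3(BJ)/def2-SVP in the gas phase and a barrier is counted from the reactant at its lowest located minimum, unless something else is named. Across the two groupings, the barrier in electronic energy above the reactant at its lowest located minimum at ωB97M-V/def2-TZVP//B3LYP-D3(BJ)/def2-SVP in the gas phase for the methoxymethyl member, 24.4 kcal/mol, and that for the 3,5-difluorophenyl member, 23.7 kcal/mol, are about the same. Between a chlorine ring and a cyano ring, the barrier in electronic energy above the reactant at its lowest located minimum at ωB97M-V/def2-TZVP//B3LYP-D3(BJ)/def2-SVP in the gas phase for the 3-chlorophenyl member, 24.4 kcal/mol, and that for the 4-cyanophenyl member, 24.7 kcal/mol, are about the same. A second pair from the two groupings stands side by side as well: the barrier in electronic energy above the reactant at its lowest located minimum at ωB97M-V/def2-TZVP//B3LYP-D3(BJ)/def2-SVP in the gas phase for the difluoromethyl member, 25.3 kcal/mol, and that for the 4-chlorophenyl member, 24.5 kcal/mol, are about the same. The remaining reactant faces a 24.7 kcal/mol barrier in electronic energy above the reactant at its lowest located minimum at ωB97M-V/def2-TZVP//B3LYP-D3(BJ)/def2-SVP in the gas phase for the 3-cyanophenyl member. Over all seven, the calculation finds a range of 1.6 kcal/mol between the lowest and the highest value of the barrier in electronic energy above the reactant at its lowest located minimum at ωB97M-V/def2-TZVP//B3LYP-D3(BJ)/def2-SVP in the gas phase in the series.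

Now the reaction energies. The change as drawn comes with a reaction energy of -16.3 kcal/mol in electronic energy between the reactant and the product, each at its lowest located minimum at ωB97M-V/def2-TZVP//B3LYP-D3(BJ)/def2-SVP in the gas phase for the methoxymethyl member. The other open chain carries a reaction energy of -10.9 kcal/mol in electronic energy between the reactant and the product, each at its lowest located minimum at ωB97M-V/def2-TZVP//B3LYP-D3(BJ)/def2-SVP in the gas phase for the difluoromethyl member. The two chlorine rings carry a reaction energy of -11.4 kcal/mol in electronic energy between the reactant and the product, each at its lowest located minimum at ωB97M-V/def2-TZVP//B3LYP-D3(BJ)/def2-SVP in the gas phase for the 3-chlorophenyl member and a reaction energy of -11.6 kcal/mol in electronic energy between the reactant and the product, each at its lowest located minimum at ωB97M-V/def2-TZVP//B3LYP-D3(BJ)/def2-SVP in the gas phase for the 4-chlorophenyl member. The two cyano rings carry a reaction energy of -10.6 kcal/mol in electronic energy between the reactant and the product, each at its lowest located minimum at ωB97M-V/def2-TZVP//B3LYP-D3(BJ)/def2-SVP in the gas phase for the 3-cyanophenyl member and a reaction energy of -10.1 kcal/mol in electronic energy between the reactant and the product, each at its lowest located minimum at ωB97M-V/def2-TZVP//B3LYP-D3(BJ)/def2-SVP in the gas phase for the 4-cyanophenyl member. The ring with two fluorines carries a reaction energy of -9.7 kcal/mol in electronic energy between the reactant and the product, each at its lowest located minimum at ωB97M-V/def2-TZVP//B3LYP-D3(BJ)/def2-SVP in the gas phase for the 3,5-difluorophenyl member.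

How far have the reacting bonds come at the saddle point? The bond orders are of Wiberg's kind, in the IAO basis, at B3LYP-D3(BJ)/def2-SVP. On the position of that point along the path, the transition state is central in all seven members. Taking one open chain in detail, N2-C5 has made 37% of its change in bond order at the transition state of the difluoromethyl member, and O3-C5 has made 59% of its change in bond order. Put as a plain comparison, at the transition state of the difluoromethyl member, O3-C5 is further along than N2-C5.

How evenly do the bonds change in each member? The calculation assigns a synchronicity of 0.77 at the transition state of the difluoromethyl member, a synchronicity of 0.79 at the transition state of the 3-cyanophenyl member and a synchronicity of 0.79 at the transition state of the 3,5-difluorophenyl member. Beside these stand a synchronicity of 0.79 at the transition state of the 4-cyanophenyl member, a synchronicity of 0.80 at the transition state of the 3-chlorophenyl member and a synchronicity of 0.80 at the transition state of the 4-chlorophenyl member. The methoxymethyl member has a synchronicity of 0.82 at the transition state of the methoxymethyl member.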